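As drawn, `[N-:6]=[N+:7]=[N:8][C:9](=O)[CH:5]1CCC1` has three groups on its carbonyl carbon, C9: the doubly bonded oxygen, the azide chain, and the ring carbon C5. The labelled structure `O=[C:9]([N:8]=[N+:7]=[N-:6])[CH:5]1CCC1` gives the names used here. The azide chain is attached through N8 and runs on to N7 and then to the terminal N6, with the formal positive charge on N7 and the formal negative charge on N6. The carbocycle in this molecule is four-membered, built from one methine group and three methylene groups. The carbonyl group is the only substituent on that ring. C5 is the methine carbon: it bears one hydrogen and two ring methylene groups, and its remaining bond goes to C9.

The whole change is drawn as one step, in which one molecule gives two: `O=[C:9]([N:8]=[N+:7]=[N-:6])[CH:5]1CCC1>>[N:6]#[N:7].O=[C:9]=[N:8][CH:5]1CCC1`. C5-C9 breaks and C5-N8 forms: the ring carbon passes from the carbonyl carbon to the neighbouring nitrogen. N8-N7 breaks in the same step, which separates the two outer nitrogen atoms from the rest of the molecule. They leave as dinitrogen, `[N:6]#[N:7]`, as N7-N6 rises to a triple bond. C9-N8 rises to a double bond, and the organic product is cyclobutyl isocyanate, `O=C=NC1CCC1`.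

In that product each group of the reactant can be traced. The oxygen stays on C9, which now carries two double bonds and no bond to any ring carbon. N8 stands between C9 and C5. The methine hydrogen stays on C5, and the three methylene groups are drawn as they were in the reactant. Neither product carries a formal charge.

34 reactions that we have computed ourselves make up a card of this reaction's class: each, as drawn, a Curtius rearrangement, each with a path that joins its two ends; all of them start from an acyl azide in which a secondary carbon shifts (Curtius). The level is ωB97M-V/def2-TZVP//B3LYP-D3(BJ)/def2-SVP in the gas phase, the energies are electronic, and a barrier counts from the minimum at the reactant end of the path. On the card the middle eight tenths of the barriers run from 25.7 kcal/mol to 29.6 kcal/mol, around a median of 26.5 kcal/mol. The card's test on itself: each member is left out in turn and given the median of the others; the mean absolute error is 1.1 kcal/mol, and 79% of the estimates lie within two kcal/mol. Made without this reaction, the estimate is 26.5 kcal/mol. The calculation gives a barrier of 26.6 kcal/mol. This barrier lies inside the span in which eight of ten of the card's barriers lie. The estimate missed by 0.1 kcal/mol, too low; that is smaller than the card's mean error of 1.1 kcal/mol. At the saddle point, C5-N8: between 2.19 Å and 2.26 Å in eight of ten of the card's reactions, 2.20 Å by the card's estimate, 2.19 Å in the calculation; C5-C9: between 1.60 Å and 1.64 Å in eight of ten of the card's reactions, 1.60 Å by the card's estimate, 1.59 Å in the calculation; N8-N7: between 1.75 Å and 1.81 Å in eight of ten of the card's reactions, 1.79 Å by the card's estimate, 1.79 Å in the calculation. The saddle point is early, judged by how far the bond changes have come.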